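What has to break in `C[Si](C)(C)C[C@H:4]1[CH:7]=[CH:9][CH2:6][C:5](=O)[O:2]1>>C[Si](C)(C)C/[CH:4]=[CH:7]/[CH:9]=[CH2:6].O=[C:5]=[O:2]`? Two bonds: C6-C5 and C4-O2. The atoms that stay behind have to rearrange as well: C6-C9 rises to a double bond, C7-C4 rises to a double bond, and C9-C7 drops to a single bond. On the leaving fragment, O2-C5 rises to a double bond. The reactant is a six-membered ring, and its ring holds an oxygen atom and a carbonyl group. A trimethylsilylmethyl group stands on C4.

The step drawn here, read from left to right, is a retro-hetero-Diels-Alder loss of carbon dioxide from a 3,6-dihydro-2-pyranone to a diene.

A sceptic wants three things settled before accepting any figure for this step. How high is the saddle point? In which kind of energy is that height quoted? From which zero is it counted?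

Here the level is ωB97M-V/def2-TZVP//B3LYP-D3(BJ)/def2-SVP in the gas phase, the energies are given in electronic energy and a barrier is counted from the reactant at its lowest located minimum, unless something else is named. For the saddle point, the calculation gives a barrier that comes to 36.0 kcal/mol above the reactant at its lowest located minimum, in electronic energy at ωB97M-V/def2-TZVP//B3LYP-D3(BJ)/def2-SVP in the gas phase.

That is the bare electronic figure, and the vibrations of the molecule still have to enter. What does the zero-point term do? With it included, the count stands at a barrier that comes to 34.0 kcal/mol above the reactant at its lowest located minimum, in electronic energy with zero-point energy at ωB97M-V/def2-TZVP//B3LYP-D3(BJ)/def2-SVP in the gas phase. The thermal terms are the next thing to ask about, and the calculation has a barrier that comes to 34.1 kcal/mol above the reactant at its lowest located minimum, in enthalpy at ωB97M-V/def2-TZVP//B3LYP-D3(BJ)/def2-SVP in the gas phase. Free energy comes after that, as a barrier that comes to 34.2 kcal/mol above the reactant at its lowest located minimum, in free energy (harmonic, 1 atm) at ωB97M-V/def2-TZVP//B3LYP-D3(BJ)/def2-SVP in the gas phase.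

How much depends on the treatment of the low modes? The answer is a barrier that comes to 33.9 kcal/mol above the reactant at its lowest located minimum, in free energy (low modes after Grimme, 1 atm) at ωB97M-V/def2-TZVP//B3LYP-D3(BJ)/def2-SVP in the gas phase.

One choice remains open. The standard state of a free energy is the reference concentration, or for a gas the reference pressure, at which each species is taken to stand. Does that reference matter for this step? With the other standard state, the harmonic count gives a barrier that comes to 34.2 kcal/mol above the reactant at its lowest located minimum, in free energy (harmonic, 1 M) at ωB97M-V/def2-TZVP//B3LYP-D3(BJ)/def2-SVP in the gas phase. The low-mode count gives a barrier that comes to 33.9 kcal/mol above the reactant at its lowest located minimum, in free energy (low modes after Grimme, 1 M) at ωB97M-V/def2-TZVP//B3LYP-D3(BJ)/def2-SVP in the gas phase.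

What does each correction come to as a shift? At B3LYP-D3(BJ)/def2-SVP in the gas phase, electronic energy with zero-point energy in place of electronic energy lowers the barrier, counted from the reactant at its lowest located minimum, by 2.0 kcal/mol. At B3LYP-D3(BJ)/def2-SVP in the gas phase, free energy (harmonic, 1 M) in place of electronic energy lowers the barrier, counted from the reactant at its lowest located minimum, by 1.8 kcal/mol.

Where does the count start? The path has a starting point of its own at its reactant end. From that point, the calculation reports a barrier that comes to 35.1 kcal/mol above the minimum at the reactant end of the path, in electronic energy at ωB97M-V/def2-TZVP//B3LYP-D3(BJ)/def2-SVP in the gas phase.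

Where does the step lead? It leads to the diene `C=C/C=C/C[Si](C)(C)C` and to `O=C=O`.

The step has a reaction energy of 0.9 kcal/mol between the minima at the two ends of the path, in electronic energy at ωB97M-V/def2-TZVP//B3LYP-D3(BJ)/def2-SVP in the gas phase.

The step shows a reaction energy of -0.3 kcal/mol between the minima at the two ends of the path, in electronic energy at B3LYP-D3(BJ)/def2-SVP in the gas phase.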